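Two groups flank the carbonyl carbon in the reaction as drawn, `Cc1cccc([C:7](=[O:9])[CH2:6][SiH:1](C)C)c1>>Cc1cccc([C:7]([O:9][SiH:1](C)C)=[CH2:6])c1`: a benzene ring carrying a methyl group, and a methylene carbon carrying a silicon atom. The step drawn here, read from left to right, is a 1,3-shift of a silyl group from carbon to oxygen.

The reactant is a ketone. Its carbonyl carbon, C7, bears O9 by a double bond, and its two single bonds run to the benzene ring and to the methylene carbon C6. The methyl group on that ring stands meta to the ring carbon that bears C7. C6 carries two hydrogens and links C7 to Si1. Si1 has four substituents: one hydrogen, two methyl groups and C6. O9 is bonded to C7 alone. The four reacting atoms thus form an open chain, Si1, C6, C7, O9, and its two end atoms are unbonded in the reactant, with C6 and C7 between them. Neither molecule bears a formal charge, and the two are isomers, with the same atoms on both sides of the arrow.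

Four bonds change, all of them within that chain. Si1-O9 forms and Si1-C6 breaks; C6-C7 rises to a double bond and C7-O9 drops to a single bond. The benzene ring, its methyl group and the two methyl groups on silicon stand outside these changes and appear unaltered on both sides. What is new in the product is the silyl enol ether unit: Si1 now bears O9 in the place of C6, O9 bridges silicon and C7, and C6 is a terminal methylene.

Barriers from the reactant at its lowest located minimum, in electronic energy, in the gas phase, on geometries optimised at B3LYP-D3(BJ)/def2-SVP. Between B3LYP-D3(BJ)/def2-SVP and B3LYP-D3(BJ)/def2-TZVP this step's barrier moves by -1.4 kcal/mol: from 32.1 kcal/mol to 30.7 kcal/mol. The class's own record, 83 steps computed alike: a median move of -1.6 kcal/mol, eight of ten from -2.1 kcal/mol to -1.2 kcal/mol: this step lies inside that span. Add the class's median to a barrier at B3LYP-D3(BJ)/def2-SVP: in eight of ten or more of these steps the sum lay within 0.5 kcal/mol of the barrier at B3LYP-D3(BJ)/def2-TZVP; on a next step of the class allow for as much. For this step too the sum came within the allowance: 30.5 kcal/mol, 0.2 kcal/mol from its barrier at B3LYP-D3(BJ)/def2-TZVP; with nothing added the two barriers lie 1.4 kcal/mol apart; this step is one of the 83 steps counted.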